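`C[C:6]1=[C:8](C)[CH2:2][N:3]=[N:1][CH2:7]1>>C[C:6]([C:8](C)=[CH2:2])=[CH2:7].[N:3]#[N:1]`

`CCOC(=O)[C:6]1=[C:8](C)[CH2:2][N:3]=[N:1][CH2:7]1>>CCOC(=O)[C:6]([C:8](C)=[CH2:2])=[CH2:7].[N:3]#[N:1]`

As drawn, from left to right, either reaction is a retro-Diels-Alder loss of dinitrogen from a 3,6-dihydropyridazine to a diene.

The single change between the two structures is the group on C6: the methyl member carries a methyl group there, the ethoxycarbonyl member an ethoxycarbonyl group. The rest of the two drawings is identical. Each reactant is a six-membered ring that holds two adjacent nitrogen atoms joined by a double bond and, across the ring from them, a carbon-carbon double bond. Going round the ring, the atoms run C6, C8, C2, N3, N1, C7; C2 and C7 are methylene carbons, and C8 bears a methyl group in both members. In both reactions two bonds break, C2-N3 and C7-N1, and no bond forms between atoms that were previously unbonded. The other ring bonds change their drawn order: C2-C8 rises to a double bond, C6-C7 rises to a double bond, C8-C6 drops to a single bond, and N1-N3 becomes a triple bond. The varied group stands on a carbon that keeps all its bonds, directly next to C7, which loses its bond to N1. The products are dinitrogen, from N1 and N3, and an open-chain diene with methylene ends at C2 and C7, with the varied group still on C6.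

Two barriers that lie 1.0 kcal/mol or less apart count as too close to call; all barriers here are electronic energies in the gas phase; either member's barrier starts from the reactant at its lowest located minimum; the geometries come from B3LYP-D3(BJ)/def2-SVP for both levels.

At M06-2X/def2-TZVP the barrier is 13.9 kcal/mol for the methyl member and 12.7 kcal/mol for the ethoxycarbonyl member; the ethoxycarbonyl member's is the lower by 1.2 kcal/mol.

The methyl member's barrier stands at 15.0 kcal/mol and the ethoxycarbonyl member's at 14.2 kcal/mol at ωB97M-V/def2-TZVP, a gap of 0.8 kcal/mol: too close to call.

The methyl member's barrier moves by +1.1 kcal/mol from M06-2X/def2-TZVP to ωB97M-V/def2-TZVP, the ethoxycarbonyl member's by +1.5 kcal/mol: the gap (the ethoxycarbonyl member's barrier less the methyl member's) goes from -1.2 kcal/mol to -0.8 kcal/mol and so moves by 0.4 kcal/mol.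

With 315 pairs of 253 reactions of this class counted, the sizes of the moves have these medians: 1.1 kcal/mol for a barrier, 0.2 kcal/mol for a gap; for eight of ten gaps the move is 0.3 kcal/mol or less; 146 of the pairs have a gap that is called at M06-2X/def2-TZVP: at ωB97M-V/def2-TZVP the order is kept in 133 of these, turned round in none and too close to call in 13; the count takes in this pair too.

Should a further pair of this class come up, take the gap at M06-2X/def2-TZVP as the estimate of the gap at ωB97M-V/def2-TZVP, usually to within 0.3 kcal/mol; a single barrier is another matter: its median move, 1.1 kcal/mol, is at least twice the gap's, 0.2 kcal/mol; how true either level is lies outside these numbers.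

This pair's own move of the gap, 0.4 kcal/mol, lies beyond the 0.3 kcal/mol that covers eight cases of ten; the ethoxycarbonyl member has the lower barrier at M06-2X/def2-TZVP; at ωB97M-V/def2-TZVP the two are too close to call.

How often such an estimate holds was counted on some computed cases of the class; for further cases it may hold less often.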